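Bonds to make and break, read off `CC(C)O[C:1]1=[CH:2][C@:9](C)([C:6](C)=O)[CH:5]=[CH:4]1>>CC(C)O[C:1]1=[CH:4][C@@H:5]([C:6](C)=O)[C:9](C)=[CH:2]1`: C6-C5 forms and C6-C9 breaks. As drawn, from left to right, this step is a [1,5]-sigmatropic shift of an acyl group around a cyclopentadiene ring.

Start with the reactant, `C[C:6](=O)[C@:9]1(C)[CH:5]=[CH:4][C:1](OC(C)C)=[CH:2]1`, and get the ring straight. It is a five-membered carbon ring, and going round it the atoms run C1, C2, C9, C5, C4, with C4 joined back to C1. As drawn it has two ring double bonds, C1-C2 and C5-C4, and C9 is the one saturated ring carbon, sitting between C2 and C5. Note to self: C9 and C5 are ring neighbours, and that is the whole distance the acyl carbon has to cover.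

What each atom carries matters for keeping the labels honest. C1 bears an isopropoxy group through its oxygen. C2, C4 and C5 bear one hydrogen each. C9 has no hydrogen: it bears a methyl group and the acetyl group, attached through C6, and it is a stereocentre as drawn. C6 is the carbonyl carbon, with its own methyl group and its oxygen, and none of that changes in the step.

In the product, `C[C:6](=O)[C@@H:5]1[CH:4]=[C:1](OC(C)C)[CH:2]=[C:9]1C`, C6 stands on C5, which is now the saturated ring carbon and the stereocentre, bearing the acetyl group and its hydrogen. C9 keeps its methyl group. C9-C2 rises to a double bond and C4-C1 rises to a double bond, while C5-C4 drops to a single bond and C1-C2 drops to a single bond.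

Barriers from the reactant at its lowest located minimum, in electronic energy, in the gas phase, on geometries optimised at B3LYP-D3(BJ)/def2-SVP. Between M06-2X/def2-TZVP and ωB97M-V/def2-TZVP this step's barrier moves by +1.8 kcal/mol: from 22.4 kcal/mol to 24.2 kcal/mol. In its class, 136 steps computed alike, the same change comes to +1.6 kcal/mol in the median and to between +1.2 kcal/mol and +1.9 kcal/mol in eight of ten: this step lies inside that span. What to allow for on a next step of this class computed alike: 0.4 kcal/mol around the barrier at M06-2X/def2-TZVP with the class's median added, as in eight of ten or more of these steps. For this step too the sum came within the allowance: 24.0 kcal/mol, 0.2 kcal/mol from its barrier at ωB97M-V/def2-TZVP; with nothing added the two barriers lie 1.8 kcal/mol apart; this step is one of the 136 steps counted.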